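`COC(=O)[c:4]1c(=O)o[cH:7][cH:1][cH:6]1.COC[CH:5]=[CH2:3]`

In the pyrone, C4 carries the methyl ester group and is bonded to the ring carbonyl carbon. C7 carries one hydrogen and is bonded to the ring oxygen. On the alkene, C5 carries the methoxymethyl group and C3 is the bare methylene end. The step as drawn: `COC(=O)[c:4]1c(=O)o[cH:7][cH:1][cH:6]1.COC[CH:5]=[CH2:3]>>COC[C@@H:5]1[C@@:4]2(C(=O)OC)C(=O)O[C@H:7]([CH:1]=[CH:6]2)[CH2:3]1`. The step drawn here, read from left to right, is a Diels-Alder reaction of a 2-pyrone with an alkene. Two bonds form, C4-C5 and C7-C3. C6-C1 rises to a double bond and C5-C3 drops to a single bond.

How high should the climb be? The forecaster reasoned that the methoxymethyl group would give the alkene only weak electronic activation. It reasoned that joining the substituted C5 to the ester-bearing C4 should raise the barrier. The forecaster argued that the pyrone ring would have to give up its delocalization, and that this should raise the barrier and reduce the energy released. It judged that trading two pi bonds for two sigma bonds should still make the step run downhill.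

Now the energies. Throughout these notes, barriers are counted from the separated molecules; unless something else is named they are given in electronic energy, in the gas phase, at ωB97M-V/def2-TZVP//B3LYP-D3(BJ)/def2-SVP. On that footing the saddle point stands at a 15.6 kcal/mol barrier in electronic energy above the separated molecules at ωB97M-V/def2-TZVP//B3LYP-D3(BJ)/def2-SVP in the gas phase. As for the height of that saddle point, the blind forecast of 25.0 kcal/mol for the barrier in electronic energy above the separated molecules at ωB97M-V/def2-TZVP//B3LYP-D3(BJ)/def2-SVP in the gas phase came out 9.4 kcal/mol too high.

Next, the kind of energy. Zero-point energy is the vibrational energy a molecule keeps even at absolute zero. With that term included, the calculation has a 17.1 kcal/mol barrier in electronic energy with zero-point energy above the separated molecules at ωB97M-V/def2-TZVP//B3LYP-D3(BJ)/def2-SVP in the gas phase. Enthalpy brings a 16.3 kcal/mol barrier in enthalpy above the separated molecules at ωB97M-V/def2-TZVP//B3LYP-D3(BJ)/def2-SVP in the gas phase. Free energy comes next, with a 31.5 kcal/mol barrier in free energy (harmonic, 1 atm) above the separated molecules at ωB97M-V/def2-TZVP//B3LYP-D3(BJ)/def2-SVP in the gas phase. Changing the treatment of the low modes gives a 31.6 kcal/mol barrier in free energy (low modes after Grimme, 1 atm) above the separated molecules at ωB97M-V/def2-TZVP//B3LYP-D3(BJ)/def2-SVP in the gas phase. The other standard state brings a 29.6 kcal/mol barrier in free energy (harmonic, 1 M) above the separated molecules at ωB97M-V/def2-TZVP//B3LYP-D3(BJ)/def2-SVP in the gas phase. With both changes in place, the figure is a 29.7 kcal/mol barrier in free energy (low modes after Grimme, 1 M) above the separated molecules at ωB97M-V/def2-TZVP//B3LYP-D3(BJ)/def2-SVP in the gas phase.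

Then the starting point of the count. The two partners also form a complex at the reactant end of the path, and from that minimum the calculation has a 23.1 kcal/mol barrier in electronic energy above the complex of the two partners at ωB97M-V/def2-TZVP//B3LYP-D3(BJ)/def2-SVP in the gas phase. Free energy from the same complex comes to a 25.6 kcal/mol barrier in free energy (low modes after Grimme, 1 atm) above the complex of the two partners at ωB97M-V/def2-TZVP//B3LYP-D3(BJ)/def2-SVP in the gas phase.

Last, where the step leads. The step closes with a -34.2 kcal/mol reaction energy in electronic energy between the separate, relaxed molecules of the two sides at ωB97M-V/def2-TZVP//B3LYP-D3(BJ)/def2-SVP in the gas phase. The blind forecast of -17.0 kcal/mol for the reaction energy in electronic energy between the separate, relaxed molecules of the two sides at ωB97M-V/def2-TZVP//B3LYP-D3(BJ)/def2-SVP in the gas phase came out 17.2 kcal/mol too high. The path has a -26.6 kcal/mol reaction energy in electronic energy between the minima at the two ends of the path at ωB97M-V/def2-TZVP//B3LYP-D3(BJ)/def2-SVP in the gas phase. The same path also has a -19.5 kcal/mol reaction energy in electronic energy between the minima at the two ends of the path at B3LYP-D3(BJ)/def2-SVP in the gas phase.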